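The bonds that have to be made, and those that must give up bond order, are named by the atom labels of the reaction `CS(=O)(=O)[N:3]=[N+:7]=[N-:6].Brc1ccc([C:1]#[CH:5])cc1>>CS(=O)(=O)[n:3]1[n:7][n:6][cH:5][c:1]1-c1ccc(Br)cc1`. The step drawn here, read from left to right, is a 1,3-dipolar cycloaddition of an azide to an alkyne.

The bonds to be made are N3-C1 and N6-C5, each between a nitrogen of the azide and a carbon of the alkyne. Every atom of the two reactants stands in the product. The bonds N3-N7, N7-N6 and C1-C5 stay in place, each between the same two atoms, and each gives up bond order.

The azide `CS(=O)(=O)[N:3]=[N+:7]=[N-:6]` is a chain of three nitrogens, N3, N7 and N6, drawn with double bonds N3-N7 and N7-N6, a formal positive charge on the central N7 and a formal negative charge on the terminal N6. N3 carries the methanesulfonyl group through a nitrogen-sulfur bond; that sulfur bears two oxygens and a methyl group. The alkyne `[CH:5]#[C:1]c1ccc(Br)cc1` has a triple bond between C1 and C5. C1 bears a phenyl ring with bromine at the para position, and C5, the terminal carbon, bears one hydrogen.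

As drawn, N3 meets C1 and N6 meets C5, which joins the nitrogen bearing the sulfonyl group to the carbon bearing the aryl ring. The product `CS(=O)(=O)[n:3]1[n:7][n:6][cH:5][c:1]1-c1ccc(Br)cc1` is a triazole, a new five-membered ring of N3, N7, N6, C5 and C1, and it carries no formal charges. N3 now bears the methanesulfonyl group, C1 the bromophenyl ring, and C5 keeps its hydrogen.

Gas phase, electronic energies, barriers from the separated molecules; the geometries come from B3LYP-D3(BJ)/def2-SVP. This step's barrier reads 23.6 kcal/mol at M06-2X/def2-TZVP and 20.3 kcal/mol at ωB97M-V/def2-TZVP, a move by -3.3 kcal/mol. The class's own record, 131 steps computed alike: a median move of -2.7 kcal/mol, eight of ten from -3.2 kcal/mol to -2.3 kcal/mol: this step lies under the lower end of that span. For a next step of this class computed alike: add the class's median to the barrier at M06-2X/def2-TZVP and allow for 0.5 kcal/mol: in eight of ten or more of these steps the sum lay that near the barrier at ωB97M-V/def2-TZVP. This step's own sum, 20.9 kcal/mol, misses its barrier at ωB97M-V/def2-TZVP by 0.6 kcal/mol: more than the allowance; taken as it is, the barrier at M06-2X/def2-TZVP misses that at ωB97M-V/def2-TZVP by 3.3 kcal/mol; this step is one of the 131 steps counted.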